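On the left of `C[CH2:8][OH:6].FC(F)C[CH:5]=[O:2]>>C[CH:8]=[O:6].FC(F)C[CH2:5][OH:2]`, C8 bears a methyl group, the hydroxyl oxygen O6 and the hydrogen H8, and H6 sits on O6. C5 is an aldehyde carbon, double-bonded to O2, and its neighbour is a methylene group linked to a difluoromethyl group. The step drawn here, read from left to right, is an uncatalysed transfer of two hydrogens from an alcohol to a carbonyl group. As drawn, H8-C5 and H6-O2 form, while H8-C8 and O6-H6 break. C8-O6 rises to a double bond, and C5-O2 drops to a single bond.

The forecaster reasoned that a hydride would have to leave a neutral carbon and enter a neutral carbonyl carbon with no metal or acid present, which should be costly. The forecaster expected the difluoromethyl group to pull electron density from the aldehyde and make C5 a better hydride acceptor. It expected the methyl group on C8 to stabilize developing cationic character there slightly. The barrier should therefore be a little lower than in an unactivated case. The forecaster mistakenly treated the proton as lighter than the hydride, though their masses are essentially the same, and reasoned that the proton would move over a shorter contact, so that O6-H6 would change before H6-O2. The forecaster pictured the path as asynchronous, with a proton-driven stage and then the hydride transfer as a second stage. The forecaster judged the reaction to be only mildly exergonic, so the transition state should sit near the middle of the path.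

In what follows, energies are given in electronic energy at B3LYP-D3(BJ)/def2-SVP in the gas phase and a barrier is counted from the complex of the two partners, unless something else is named. The charges are IAO charges and the bond orders are of Wiberg's kind, in the IAO basis. H8 and H6 are the atoms to follow along the path. In the calculation, 25% into the stretch of the path in which the bonds change, the electronic energy at B3LYP-D3(BJ)/def2-SVP in the gas phase stands at 18.4 kcal/mol above the complex of the two partners; H8-C5 is 1.66 Å long (bond order 0.14), H6-O2 is 1.50 Å long (0.15), H8-C8 is 1.13 Å long (0.79), O6-H6 is 0.99 Å long (0.72).

Where does the transition state lie? The transition state lies at 48% of the stretch of the path in which the bonds change. The blind forecast that the transition state would be central holds: the four forming and breaking bonds have made 48% of their change in bond order at the transition state, on average: by that measure (under 40% early, over 60% late) it is central; where it lies on the way, in per cent of the stretch, is another measure.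

How high is this climb? The calculation gives a barrier that comes to 33.0 kcal/mol in electronic energy above the complex of the two partners at ωB97M-V/def2-TZVP//B3LYP-D3(BJ)/def2-SVP in the gas phase. Next to it stands a barrier that comes to 28.6 kcal/mol in electronic energy above the complex of the two partners at B3LYP-D3(BJ)/def2-SVP in the gas phase. As for the height, the blind forecast of 31.0 kcal/mol for the barrier in electronic energy above the complex of the two partners at B3LYP-D3(BJ)/def2-SVP in the gas phase turned out 2.4 kcal/mol too high.

Do H8-C8 and O6-H6 change one after the other? Along the path H8-C8 and O6-H6 change together. H6 is the atom to ask about next. O6-H6 and H6-O2 are about equally far along at the transition state. Concerning the sequence at H6, the blind forecast that O6-H6 would change before H6-O2 along the path stays open: the calculation does not settle it. The forecast that the path would run in two stages does not hold: the path runs in one stage.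

Beyond the transition state, C5 and O2 are the atoms to watch. On the computed path, 77% into the stretch of the path in which the bonds change, the electronic energy at B3LYP-D3(BJ)/def2-SVP in the gas phase stands at 13.8 kcal/mol above the complex of the two partners; H8-C5 is 1.11 Å long (bond order 0.84), H6-O2 is 0.99 Å long (0.72), H8-C8 is 1.71 Å long (0.10), O6-H6 is 1.50 Å long (0.15). At 77% of that stretch the path is not yet at its end: the energy there lies 17.6 kcal/mol above the minimum at the product end of the path. The whole path has a reaction energy of -3.8 kcal/mol in electronic energy between the minima at the two ends of the path at B3LYP-D3(BJ)/def2-SVP in the gas phase.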